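Of the bonds to be made and broken in `C[C:1]#[N+:3][CH-:6]/[C:5](C1CCCC1)=[N:9]/C>>C[c:1]1[n:3][cH:6][c:5](C2CCCC2)[n:9]1C`, C1-N9 is the one that forms, and none breaks. The step drawn here, read from left to right, is a ring closure of a C-imidoyl nitrile ylide to an imidazole. The reactant is an open chain with the sequence C1, N3, C6, C5, N9. C1 carries a methyl group and is joined to N3 by a triple bond. N3 bears the formal positive charge, and C6, which carries one hydrogen, bears the formal negative charge. C5 carries a cyclopentyl group and is joined to N9 by a double bond, and N9 carries a methyl group. The product is a neutral imidazole whose five-membered ring contains C1, N3, C6, C5 and N9, with N3 and N9 both bonded to C1. In the drawn product, C6-C5 rises to a double bond, C5-N9 drops to a single bond, and C1-N3 drops from a triple to a double bond. N9 is the ring nitrogen with a methyl group, and N3 is the ring nitrogen with no substituent. A barrier is counted from the reactant at its lowest located minimum; nothing was optimised in a solvent model: the gas-phase geometries are kept, and the energy in such a model is computed on them as they are; the level is B3LYP-D3(BJ)/def2-SVP throughout, and the kind of energy is electronic. This step's barrier stands at 1.2 kcal/mol in the gas phase and at 1.8 kcal/mol in a conductor-like polarizable continuum model of toluene, and the shift is +0.6 kcal/mol. Among the steps counted for the class, 64 in all, the barrier shifts by a median of +0.5 kcal/mol, in eight of ten steps by +0.2 kcal/mol to +0.8 kcal/mol; this step belongs to those counted and lies within that span. Where a further step of this class comes in, the estimate of the barrier in the conductor-like model of toluene is the value in the gas phase plus 0.5 kcal/mol, in most cases within 0.3 kcal/mol, the farthest that the span runs from its median; that margin is on the change of medium alone; with 0.3 kcal/mol of margin on 0.5 kcal/mol, eight cases of ten share the sign of the shift, while its size runs from +0.2 kcal/mol to +0.8 kcal/mol. Carried out on this step, the rule gives 1.2 kcal/mol plus 0.5 kcal/mol, that is 1.7 kcal/mol; the calculation in the conductor-like model of toluene gives 1.8 kcal/mol; the two lie 0.1 kcal/mol apart, inside the margin; without the 0.5 kcal/mol of the rule the gap is 0.6 kcal/mol.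

How often such an estimate holds was counted on some computed cases of the class; for further cases it may hold less often.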